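The forecaster thought first of a shift of the carbamoyl carbon. In `N[C:1](=O)/[C:8](O)=[N:6]/O` the carbon C1 carries an amino group and a carbonyl oxygen and is bonded to C8. C8 bears a hydroxyl group and is doubly bonded to N6, and N6 bears a hydroxyl group of its own. In `[H]/[O+]=[C-:8]/[N:6](O)[C:1](N)=O` the carbon C1 stands on N6. The bond C8-C1 breaks and the bond C1-N6 forms, and both hydroxyl groups stay where they were drawn.

What did the forecaster make of the product? The forecaster reasoned that nothing leaves N6, so that the electron pair that bound C1 to C8 would simply be turned toward N6. It pictured C8 as a carbene-like carbon and mistakenly thought that this carbon would be supported only by a lone pair of its hydroxyl oxygen, though the lone pair of N6 can also donate to it. The forecaster judged such a product to be costly beside the starting hydroximic acid.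

How high would the barrier be? The forecaster expected the cost to come from breaking the bond at C8 and from building the electron-deficient carbon there. It thought that the carbonyl group on C1 could take up some electron density during the migration, and that the hydroxyl group on C8 could begin to donate. The forecaster concluded that neither effect would make the hydroxycarbene cheap, so the barrier should lie above that of ordinary rearrangements.

What would the transition state look like? The forecaster pictured a bridged arrangement of three atoms, in which C1 would be partly bonded to both C8 and N6. It guessed stretched distances of equal size for the two partial bonds. The forecaster reasoned that a product of such high energy should place the transition state late.

Now to the optimised saddle point. The reacting atoms C1, C8 and N6 form a ring of three atoms there, and the structure has a single imaginary frequency of 426i cm-1. Within that mode, C8-C1 makes up 57% of the stretching of the two forming and breaking bonds in the imaginary mode, while C1-N6 makes up 43% of the stretching of the two forming and breaking bonds in the imaginary mode.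

How long is the forming bond? The calculation finds C1-N6 measuring 1.73 Å at the transition state, to be set beside C1-N6 measuring 1.44 Å at the product end of the path. On this distance, the blind forecast of 1.80 Å for C1-N6 at the transition state is 0.07 Å longer than the calculated value and counts as a hit.

How long is the breaking bond? The path starts with C8-C1 measuring 1.51 Å at the reactant end of the path, and the saddle point has C8-C1 measuring 1.82 Å at the transition state. The forecast of 1.80 Å for C8-C1 is 0.02 Å shorter than the calculated value and counts as a hit.

What does the climb cost? For the energies, the level is ωB97M-V/def2-TZVP//B3LYP-D3(BJ)/def2-SVP in the gas phase and the energies are given in electronic energy, unless something else is named; a barrier is counted from the minimum at the reactant end of the path. The two ends of the path are separated by a 28.0 kcal/mol reaction energy in electronic energy between the minima at the two ends of the path at ωB97M-V/def2-TZVP//B3LYP-D3(BJ)/def2-SVP in the gas phase. The migration itself meets a 67.8 kcal/mol barrier in electronic energy above the minimum at the reactant end of the path at ωB97M-V/def2-TZVP//B3LYP-D3(BJ)/def2-SVP in the gas phase. As to this height, the blind forecast of 62.0 kcal/mol for the barrier in electronic energy above the minimum at the reactant end of the path at ωB97M-V/def2-TZVP//B3LYP-D3(BJ)/def2-SVP in the gas phase lies 5.8 kcal/mol under the calculated value.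

How does the electron distribution respond on the three ring atoms? A word on terms is needed: by bond order is meant the Wiberg bond order in the IAO basis, by charge the IAO charge, at B3LYP-D3(BJ)/def2-SVP. The migrating carbon goes from C1 with a charge of 0.40 e at the reactant end of the path to C1 with a charge of 0.47 e at the transition state. The carbon it departs from goes from C8 with a charge of 0.27 e at the reactant end of the path to C8 with a charge of 0.06 e at the transition state. The nitrogen goes from N6 with a charge of -0.19 e at the reactant end of the path to N6 with a charge of -0.08 e at the transition state.

How do the two bonds change along the path? In the computed path, along the path the bonds change in one stage, and along the path C8-C1 and C1-N6 change together. The saddle point shows a synchronicity of 0.98 at the transition state.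

Where on the way from reactant to product does the saddle point stand? It carries a C1-N6 bond order of 0.50 at the transition state and a C8-C1 bond order of 0.46. In terms of progress, C1-N6 has covered 51% of the way to its product bond order, and C8-C1 has covered 53% of the way to its product bond order. For the pair, the two forming and breaking bonds have made 52% of their change in bond order on average. Regarding the position, the blind forecast that the transition state would be late does not hold: the transition state is central.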